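Question: which bonds change in this step, between which labelled atoms, and how does the step stand within its class? On the left of `O=[C:9]([N:4]=[N+:7]=[N-:1])[C:6]1(C2CC2)CCCC1>>[N:1]#[N:7].O=[C:9]=[N:4][C:6]1(C2CC2)CCCC1`, C9 is a carbonyl carbon flanked by the azide chain, through N4, and by C6, a cyclopentane ring carbon that also carries a cyclopropyl group. As drawn, from left to right, this step is a Curtius rearrangement. In the reactant, the azide chain runs from N4 through N7 to N1, with double bonds along it, a formal positive charge on N7 and a formal negative charge on N1. Two molecules stand on the product side, and neither has formal charges. One is molecular nitrogen, made of N1 and N7 joined by a triple bond. The other is an isocyanate, in which C6 carries N4, and N4 carries C9 with its oxygen. C6-N4 forms as the new bond. C6-C9 breaks, and N4-N7 breaks as well. C9-N4 rises to a double bond. C6 passes from C9 to N4: in the reactant its four neighbours are all carbons, and in the isocyanate they are three carbons and N4. Reaction energies are differences between the separate, relaxed molecules of the two sides; electronic energies in the gas phase are used throughout; the two levels differ in how the energy is computed, not in the structures: the geometries are those of B3LYP-D3(BJ)/def2-SVP. This step's reaction energy is -50.7 kcal/mol at B3LYP/def2-SVP and -47.5 kcal/mol at B3LYP-D3(BJ)/def2-SVP: the reaction energy shifts by +3.2 kcal/mol. Among the 224 steps counted for this class, the median shift is +3.2 kcal/mol, with eight of ten between +2.4 kcal/mol and +3.8 kcal/mol; among those counted, this step lies inside that span. As to a further step of the class, the class's rule gives that step's reaction energy at B3LYP-D3(BJ)/def2-SVP as the one at B3LYP/def2-SVP plus 3.2 kcal/mol, allowing 0.8 kcal/mol (how far that span reaches from its median); the margin tells how well the one level can stand in for the other in this class, not how accurate either is. Worked on this step, -50.7 kcal/mol plus 3.2 kcal/mol makes -47.5 kcal/mol: the value at B3LYP-D3(BJ)/def2-SVP, to the tenth. For steps of this kind the more reliable ωB97M-V/def2-TZVP puts the reaction energy about 9 kcal/mol lower than B3LYP-D3(BJ)/def2-SVP does, which would make it about -56 kcal/mol for this step.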